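The forecaster thought of a four-center exchange on seeing `C/[N:4]=[CH:5]\N.N[NH:2][CH:1]=O>>C[N:4]([C@@H:5](N)[CH:1]=O)[NH:2]N`. Partner A is `N[NH:2][CH:1]=O`, which bears C1 and N2, and partner B is `C/[N:4]=[CH:5]\N`, which bears N4 and C5. N2 and C1 are neighbours in partner A, and N4 and C5 are neighbours in partner B. C1 carries the formyl oxygen and N2 carries the terminal amino group, while N4 carries a methyl group and C5 carries an amino group. As drawn, N2-C1 breaks, C5-C1 and N4-N2 form, and C5-N4 drops to a single bond. The reacting atoms form a ring of four atoms at the transition state. In the product `C[N:4]([NH:2]N)[C@@H:5](N)[CH:1]=O`, C5 bears the amino group, the formyl group and N4, and N4 bears the methyl group and N2.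

The forecaster reasoned that this would be no simple meeting of nucleophile and electrophile. It reasoned that N4 would be the nucleophilic end of partner B and would still have to bond to N2, itself an electron-rich nitrogen. It reasoned that the electrophilic end C5 would have to bond to the electrophilic carbon C1. The forecaster concluded that such a mismatch of polarity would mark a thermally disfavored metathesis. It expected a barrier above that of an addition or a proton transfer. The forecaster thought that the carbonyl on C1 might help a little by accepting electron density. It judged that the four-membered arrangement and the lost conjugation of partner B would outweigh that help. The forecaster expected both new bonds to stand at intermediate lengths at the transition state. It expected N4-N2 to be the shorter of the two. It concluded that the transition state would be central.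

The question for the calculation is how high the step climbs and where along the way its transition state stands. What follows is electronic energy at ωB97M-V/def2-TZVP on geometries from B3LYP-D3(BJ)/def2-SVP in the gas phase wherever nothing else is named, with each barrier counted from the complex of the two partners. Among the frontier orbitals, the gap from the HOMO of partner B to the LUMO of partner A at B3LYP-D3(BJ)/def2-SVP, 7.1 eV, is smaller than the gap from the HOMO of partner A to the LUMO of partner B at B3LYP-D3(BJ)/def2-SVP, 7.9 eV. For the deformation of the two molecules, the electronic distortion energy of partner B at B3LYP-D3(BJ)/def2-SVP in the gas phase, 31.7 kcal/mol, is smaller than that of partner A, 49.7 kcal/mol. The step as a whole carries a reaction energy of 30.0 kcal/mol in electronic energy between the minima at the two ends of the path at ωB97M-V/def2-TZVP//B3LYP-D3(BJ)/def2-SVP in the gas phase. With the saddle point and the minima on both sides kept as optimised at B3LYP-D3(BJ)/def2-SVP, the barrier in electronic energy above the complex of the two partners in the gas phase comes to 84.2 kcal/mol at B3LYP-D3(BJ)/def2-SVP, 91.0 kcal/mol at M06-2X/def2-TZVP and 89.2 kcal/mol at ωB97M-V/def2-TZVP. The blind forecast of 42.0 kcal/mol for the barrier in electronic energy above the complex of the two partners at ωB97M-V/def2-TZVP//B3LYP-D3(BJ)/def2-SVP in the gas phase came out 47.2 kcal/mol too low.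

The path runs in one stage. The geometry of the saddle point comes next, beginning with the new carbon-carbon bond. The optimised structure has a C5-C1 distance of 1.80 Å at the transition state. The forecast of 2.08 Å for C5-C1 came out 0.28 Å too long. The path then reaches a C5-C1 distance of 1.53 Å at the product end of the path. The new nitrogen-nitrogen bond stands at an N4-N2 distance of 2.04 Å at the transition state. For this distance, the forecast of 1.92 Å for N4-N2 came out 0.12 Å too short, which counts as a hit. The expectation that N4-N2 would be shorter than C5-C1 at the transition state, however, did not hold. The breaking bond goes from an N2-C1 distance of 1.36 Å at the reactant end of the path to an N2-C1 distance of 1.55 Å at the transition state.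

The next question is how far each bond has travelled at that point. The bond orders are of Wiberg's kind, in the IAO basis and the charges are IAO charges, at B3LYP-D3(BJ)/def2-SVP. The bond order of C5-C1 at the transition state, 0.58, is larger than that of N4-N2, 0.39. The two bonds already present in the ring carry an N2-C1 bond order of 0.81 at the transition state and a C5-N4 bond order of 1.24. Counted as progress, C5-C1 has made 61% of its change in bond order, while N4-N2 has made 40% of its change in bond order. N2-C1 has made 35% of its change in bond order, and on average the three forming and breaking bonds stand at 45% of their change in bond order. The same comparison yields a synchronicity of 0.83 at the transition state. On the look of the saddle point, the blind forecast that the transition state would be central holds: the transition state is central.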